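Start with what sits on the reacting atoms, and read it straight off this reaction: `CC(=O)[N-:3]/[N+:8](C)=[N:5]/C.C=CC[CH:6]=[CH2:2]>>C=CC[C@@H:6]1[N:3](C(C)=O)[N:8](C)[N:5](C)[CH2:2]1`. The step drawn here, read from left to right, is a 1,3-dipolar cycloaddition of an azimine to an alkene.

Now go through the azimine, atom by atom. What do you find on N3? An acetyl group, joined through its carbonyl carbon, and the formal negative charge. N3 carries nothing else. Move along the chain to N8, the middle nitrogen: it bears a methyl group and the formal positive charge. Its neighbour N5 is the other end of the chain. It bears a methyl group as well, and as drawn it is tied to N8 by a double bond. You therefore have a chain of three nitrogens, N3, N8 and N5, with one substituent on each, and the molecule as a whole is neutral.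

Now the other partner. It is a chain of five carbons with a double bond at each end, and one of those double bonds reacts. C2 is a bare methylene end, with two hydrogens and nothing else on it. C6, its doubly bonded neighbour, carries one hydrogen and an allyl group.

Which atoms meet? Read the labels across the arrow. N5 meets C2, and the new bond N5-C2 forms. N3 meets C6, and the new bond N3-C6 forms. Those are the two bonds that form, and none breaks. N5-N8 drops to a single bond, and C2-C6 drops to a single bond. The acetyl-bearing end of the nitrogen chain thus goes to the alkene carbon with the allyl group, and the methyl-bearing end goes to the methylene end.

What stands in the product? A saturated five-membered ring of three nitrogens and two carbons, running N3, N8, N5, C2, C6 and back to N3. The formal charges are gone. N3 keeps its acetyl group, N8 and N5 keep their methyl groups, C2 is now a ring methylene, and C6 is a ring carbon with its hydrogen and its allyl group, drawn with a defined configuration. The double bond of the allyl group and the carbonyl of the acetyl group stand in the product as they stood in the reactants. The saddle point between these two ends has the endo shape.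

How far a bond has come means the share that it has made of its change in Wiberg bond order between the path's two ends; energies are electronic, at B3LYP-D3(BJ)/def2-SVP, in the gas phase, counted from the complex of the two partners. This step's barrier is 13.9 kcal/mol and its reaction energy -30.9 kcal/mol. The saddle point in numbers: N5-C2 2.07 Å (bond order 0.42) and N3-C6 2.19 Å (bond order 0.33). At the saddle point the two forming bonds have come 38% of their way on the mean; its class, 45 steps computed alike, has a median of 39%, with eight of ten from 35% to 41%: this step lies inside that span. Up to a reaction energy of -26.9 kcal/mol, their median, these steps make up the more downhill half, with saddle points at a median of 38%; the other half at 40%: in this class the bonds have come less far at the saddle points of the more downhill steps; this step is of the more downhill half. Three classes, computed alike and ordered by their median reaction energies, each with that median and, behind it, the median of how far the bonds have come at its saddle points: 118 steps of the kind a 1,3-dipolar cycloaddition of a nitrile oxide to an alkyne: -76.2 kcal/mol, 18%; this step's own class, 45 steps: -26.9 kcal/mol, 39%; 158 steps of the kind a loss of carbon monoxide from a furan-2,3-dione to an alpha-oxoketene: +18.8 kcal/mol, 69%. Within 4 points of the median of this step's class: there lie eight of ten or more of its steps, and so much a next step of the class has to allow for; less far the more downhill that next step is.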